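`C[CH:2](C)C.[H]/N=[C-:6]/[NH+:1]=[N:4]\C`

Two bonds have to be made, C2-C6 and N4-H2, and one bond, C2-H2, has to be broken. The reaction is `C[CH:2](C)C.[H]/N=[C-:6]/[NH+:1]=[N:4]\C>>[H]/N=[C:6](/[NH:1][NH:4]C)[C:2](C)(C)C`. The first partner is the hydrocarbon `C[CH:2](C)C`, in which C2 carries three methyl groups and the single hydrogen H2. The second partner is `[H]/N=[C-:6]/[NH+:1]=[N:4]\C`. In its drawn structure C6 bears a formal negative charge and is bonded on one side to an imine nitrogen and on the other to N1, which bears a formal positive charge and one hydrogen. N1 is drawn with a double bond to N4, and N4 carries a methyl group. In the product `[H]/N=[C:6](/[NH:1][NH:4]C)[C:2](C)(C)C` the formal charges are gone. C6 holds the tert-butyl group through C2, the former H2 sits on N4, and N1-N4 drops to a single bond. The hydrocarbon delivers its two fragments to two different atoms of the same partner: the carbon fragment to C6 and the hydrogen to N4, with N1 standing between these two atoms.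

Several things are open. Does all of this take place in one passage over a single saddle point? Where on the path does the transition state lie? How far has each of the three bonds come at that place? How high is the barrier?

Two conventions are needed for the answers. For the energies, the level is B3LYP-D3(BJ)/def2-SVP in the gas phase and the energies are given in electronic energy, unless something else is named; a barrier is counted from the complex of the two partners. For the bonds, by bond order is meant the Wiberg bond order in the IAO basis.

As for the shape of the profile, the path has a single stage. The path is followed from the reactant end, and the quantities to watch are the position of H2 between C2 and N4 and the distance from C2 to C6. On the location of the saddle point, the transition state comes at 19% of the stretch of the path in which the bonds change. The place to look at is the top of the profile, where H2 stands between C2 and N4: 19% into the stretch of the path in which the bonds change, the electronic energy at B3LYP-D3(BJ)/def2-SVP in the gas phase stands at 29.6 kcal/mol above the complex of the two partners; C2-C6 is 2.57 Å long (bond order 0.24), N4-H2 is 1.31 Å long (0.42), C2-H2 is 1.36 Å long (0.48). Which of the two new bonds has come further at this place? In the computed bond orders, N4-H2 is further along than C2-C6 at the transition state. On the character of the saddle point as a whole, judged by how far the bond changes have come, the transition state is early.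

The height of this point is the barrier of the step. The optimised structures give a barrier of 29.6 kcal/mol in electronic energy above the complex of the two partners at B3LYP-D3(BJ)/def2-SVP in the gas phase. A single-point energy on the same geometries yields a barrier of 30.2 kcal/mol in electronic energy above the complex of the two partners at ωB97M-V/def2-TZVP//B3LYP-D3(BJ)/def2-SVP in the gas phase.

Beyond the saddle point the thing to look at is the carbon-carbon contact between the tert-butyl fragment and C6, along with the final place of H2 on N4. How do the three bonds stand at the product end of the stretch, and where does the energy lie there? The end of the path is reached as follows: 100% into the stretch of the path in which the bonds change, the electronic energy at B3LYP-D3(BJ)/def2-SVP in the gas phase stands at 22.4 kcal/mol below the complex of the two partners; C2-C6 is 1.86 Å long (bond order 0.81), N4-H2 is 1.01 Å long (0.90), C2-H2 is 2.43 Å long (0.00).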